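A: Here is the step as drawn: `CC(=O)OC[CH2:9][S:2][S@:8](C(C)(C)C)=[O:3]>>CC(=O)OC[CH:9]=[S:2].CC(C)(C)[S:8][OH:3]`. C9 carries H9 and S2, and its other neighbour is a methylene group joined to the oxygen of the ester group. S2 is bonded to S8, and S8 bears a tert-butyl group and O3. No bond of the ester group changes as drawn.

B: Which bonds are in play, then?

A: H9 moves from C9 to O3: H9-O3 forms, H9-C9 breaks, and S2-S8 breaks too. C9-S2 rises to a double bond, and S8-O3 drops to a single bond. S2 stays on C9 and the chain with the ester group, while S8 keeps its tert-butyl group and ends up with a hydroxyl group.

A: The step drawn here, read from left to right, is a syn elimination of a thiosulfinate over five centres, giving a thiocarbonyl compound and a sulfenic acid.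

B: How high is the barrier to that saddle point? Does that number stay the same when only the level of theory is varied? And where does the step end, relative to its start?

A: For the numbers, the level is ωB97M-V/def2-TZVP//B3LYP-D3(BJ)/def2-SVP in the gas phase, the energies are given in electronic energy and a barrier is counted from the reactant at its lowest located minimum, unless something else is named. The calculation gives a barrier of 27.5 kcal/mol at ωB97M-V/def2-TZVP//B3LYP-D3(BJ)/def2-SVP in the gas phase, in electronic energy, above the reactant at its lowest located minimum.

B: And on the same three geometries, with other levels?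

A: With the saddle point and the minima on both sides kept as optimised at B3LYP-D3(BJ)/def2-SVP, the barrier in electronic energy above the reactant at its lowest located minimum in the gas phase comes to 18.9 kcal/mol at B3LYP-D3(BJ)/def2-SVP, 24.8 kcal/mol at B3LYP-D3(BJ)/def2-TZVP, 25.4 kcal/mol at M06-2X/def2-TZVP, 21.4 kcal/mol at ωB97X-D/def2-SVP and 27.5 kcal/mol at ωB97M-V/def2-TZVP.

B: Now each one against the level that supplied the geometries. What of the first?

A: Take the triple-zeta partner of that same level: with B3LYP-D3(BJ)/def2-SVP as the reference, B3LYP-D3(BJ)/def2-TZVP//B3LYP-D3(BJ)/def2-SVP gives a barrier, counted from the reactant at its lowest located minimum, that is 5.9 kcal/mol higher, in electronic energy in the gas phase.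

B: The next one?

A: Take the second comparison: with B3LYP-D3(BJ)/def2-SVP as the reference, M06-2X/def2-TZVP//B3LYP-D3(BJ)/def2-SVP gives a barrier, counted from the reactant at its lowest located minimum, that is 6.5 kcal/mol higher, in electronic energy in the gas phase.

B: And the third?

A: For the remaining one, with B3LYP-D3(BJ)/def2-SVP as the reference, ωB97X-D/def2-SVP//B3LYP-D3(BJ)/def2-SVP gives a barrier, counted from the reactant at its lowest located minimum, that is 2.5 kcal/mol higher, in electronic energy in the gas phase.

B: Where does the path lead, once the two fragments have parted?

A: It ends at the thiocarbonyl compound `CC(=O)OCC=S` and the sulfenic acid `CC(C)(C)SO`. The step has a reaction energy of 18.6 kcal/mol at ωB97M-V/def2-TZVP//B3LYP-D3(BJ)/def2-SVP in the gas phase, in electronic energy, between the minima at the two ends of the path. The geometry level gives a reaction energy of 9.1 kcal/mol at B3LYP-D3(BJ)/def2-SVP in the gas phase, in electronic energy, between the minima at the two ends of the path.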